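`FC(F)(F)C(F)(F)[C:2]#[C:8][CH2:4][O:7][CH:5]=[CH2:1]`

C1-C2 forms in the reaction `FC(F)(F)C(F)(F)[C:2]#[C:8][CH2:4][O:7][CH:5]=[CH2:1]>>FC(F)(F)C(F)(F)[C:2]([CH2:1][CH:5]=[O:7])=[C:8]=[CH2:4]`. O7-C4 breaks in the same step. The step drawn here, read from left to right, is a propargyl Claisen-type [3,3]-sigmatropic rearrangement to an allene.

The reactant is an ether with two different carbon arms on O7. One arm is a vinyl group, attached through C5, with C1 as its methylene end. The other arm is a propargyl unit: the methylene carbon C4 is bonded to C8, and C8 and C2 are the two carbons of a triple bond. The product is a single open-chain molecule that holds an aldehyde group and an allene. The new bond C1-C2 links the two arms, and with O7-C4 lost, the oxygen stays on C5 alone. C5-O7 rises to a double bond and becomes the carbonyl of the aldehyde, while C1-C5 drops to a single bond, leaving C1 as a methylene carbon between C2 and C5. C4-C8 rises to a double bond and C8-C2 drops to a double bond, giving the allene C2, C8, C4, with its methylene end at C4. Apart from hydrogen, the one substituent on the six reacting atoms is the pentafluoroethyl group on C2. At the transition state these atoms form a ring of six atoms.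

The geometries, the harmonic frequencies and the energies all come from one level, B3LYP-D3(BJ)/def2-SVP in the gas phase; each reaction energy is the difference between the reactant and the product, each at its lowest located minimum: what the product side has, less what the reactant side has; the class is one in which one molecule becomes another. The correction of this step is -1.1 kcal/mol: its reaction energy is -26.7 kcal/mol in electronic energy and -27.8 kcal/mol with zero-point energy. The correction is a change in zero-point energy, the energy that every vibration keeps even at absolute zero: as many molecules leave as entered, and what changes is how stiff the vibrations are. Leaving the class aside and counting all 14,077 computed steps in which one molecule becomes another, none larger than 26 non-hydrogen atoms, around a median of 0.0 kcal/mol, four in five of the corrections lie from -0.9 kcal/mol to +1.8 kcal/mol; so a step of no known class is estimated by its electronic reaction energy unchanged, with 1.8 kcal/mol as the margin. The 197 steps counted for this class have their median correction at -0.9 kcal/mol, and four in five of the corrections lie between -1.2 kcal/mol and -0.3 kcal/mol; this step's own correction lies inside that range. With the class known, take 0.9 kcal/mol off a further step's electronic reaction energy to get the one with zero-point energy, with a margin of 0.6 kcal/mol (how far that range reaches from its median); a margin here is on the correction alone, not on the reaction energy's own accuracy. On this step the coarser rule adds nothing: -26.7 kcal/mol against -27.8 kcal/mol computed, 1.1 kcal/mol apart, inside the coarser rule's margin of 1.8 kcal/mol. With the class's median instead, -26.7 kcal/mol less 0.9 kcal/mol makes -27.6 kcal/mol, 0.2 kcal/mol away from the computed -27.8 kcal/mol, inside the class's margin of 0.6 kcal/mol; the nearer estimate is the class's.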